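`[CH2:6]=[NH+:9][CH2-:3].C[CH:8]=[CH2:4]>>C[C@@H:8]1[CH2:3][NH:9][CH2:6][CH2:4]1`

`[CH2:6]=[NH+:9][CH2-:3].CC(C)(C)[CH:8]=[CH2:4]>>CC(C)(C)[C@H:8]1[CH2:3][NH:9][CH2:6][CH2:4]1`

Taken from left to right as drawn, each of the two reactions is a 1,3-dipolar cycloaddition of an azomethine ylide to an alkene.

The single change between the two reactions is one group: methyl in the methyl member, tert-butyl in the tert-butyl member. On the left-hand side of each reaction stand two separate molecules: the azomethine ylide, with C6 doubly bonded to N9, N9 singly bonded to C3, a positive formal charge on N9 and a negative one on C3; and the alkene, with C4 doubly bonded to C8. On the right-hand side stands one neutral molecule, a five-membered ring of C8, C3, N9, C6 and C4. In both members the right-hand side has two new bonds, C6-C4 and C3-C8. C6-N9 drops to a single bond, and C4-C8 drops to a single bond. The changed group sits on C8, an atom whose bonds change: on the left-hand side on an alkene carbon, on the right-hand side on a ring carbon bonded to C3 and C4.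

The structures of reactants and products were optimised once, at B3LYP-D3(BJ)/def2-SVP, and both levels use them; right-hand side less left-hand side, taken between the separate, relaxed molecules of the two sides: that is either member's reaction energy; reaction energies are ranked with their signs, the more negative being the lower, and not ranked at 1.0 kcal/mol or less apart; neither the kind of energy nor the medium changes: each number is an electronic reaction energy in the gas phase. The methyl member's reaction energy at B3LYP/def2-SVP amounts to -60.4 kcal/mol, the tert-butyl member's to -58.3 kcal/mol; the difference comes to 2.1 kcal/mol, and the lower value belongs to the methyl member. At B3LYP-D3(BJ)/def2-SVP the methyl member shows a reaction energy of -65.7 kcal/mol, the tert-butyl member one of -65.5 kcal/mol: a difference of 0.2 kcal/mol, too close to call. Subtracting the methyl member's reaction energy from the tert-butyl member's gives the energy of a formal exchange: the tert-butyl member's reaction forwards, the methyl member's backwards. The shifts from B3LYP/def2-SVP to B3LYP-D3(BJ)/def2-SVP are -5.3 kcal/mol (the methyl member) and -7.2 kcal/mol (the tert-butyl member): the difference goes from +2.1 kcal/mol to +0.2 kcal/mol, a change of 1.9 kcal/mol. For 603 counted pairs from 487 reactions of the class, 0.8 kcal/mol is the median size of a difference's change, 7.7 kcal/mol that of a reaction energy's shift; in eight pairs out of ten the change is 1.4 kcal/mol or less; for the 487 pairs that can be ranked at B3LYP/def2-SVP, the ranking at B3LYP-D3(BJ)/def2-SVP is the same in 442, reversed in 2 and too close to call in 43; this pair was itself counted for the class. Looking ahead to the next pair of this class, the difference at B3LYP/def2-SVP serves as the estimate at B3LYP-D3(BJ)/def2-SVP, to within 1.4 kcal/mol eight times out of ten; the lower member stays the lower in 442 of 487 pairs that can be ranked; single reaction energies are shifted at least twice as much, 7.7 kcal/mol against 0.8 kcal/mol in the median; the counts compare one setting with the other and give no verdict on either level. In this pair the difference changes by 1.9 kcal/mol, outside the rule's 1.4 kcal/mol; and a ranking is possible at B3LYP/def2-SVP (the methyl member lower) but not at B3LYP-D3(BJ)/def2-SVP.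

How often such an estimate holds was counted on some computed cases of the class; for further cases it may hold less often.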